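How far does the barrier of the step `c1ccc([C@@H:9]([CH:2]=[CH2:4])[S:5][C:7]#[N:6])nc1>>c1ccc(/[CH:9]=[CH:2]/[CH2:4][N:6]=[C:7]=[S:5])nc1` differ from one level of theory to another?

The bond N6-C4 has to form and the bond S5-C9 has to break. In the reactant, S5 is bonded to C9, the carbon that carries the pyridine ring and the vinyl group, and to C7, the carbon of the cyano group. N6 is the nitrogen of that cyano group, and C4 is the terminal carbon of the vinyl group. In the product, N6 is bonded to C4 and S5 is bonded to C7 alone. C2-C4 drops to a single bond. C9-C2 rises to a double bond. C7-S5 rises to a double bond. N6-C7 is drawn triple on the left and double on the right. The pyridine ring is drawn alike on both sides.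

As drawn, from left to right, this step is a [3,3]-sigmatropic rearrangement of an allylic cyanate or thiocyanate to an isocyanate or isothiocyanate.

At the saddle point, the reacting atoms C9, C2, C4, N6, C7 and S5 form a ring of six atoms. This saddle point and the minima on both sides were optimised at B3LYP-D3(BJ)/def2-SVP, and every other level in this answer is a single point on those geometries. How high does the saddle point stand above the reactant, and where does the product lie? And what do the other levels give for these two numbers?

Unless something else is named, an energy here is an electronic energy at B3LYP-D3(BJ)/def2-SVP in the gas phase, and a barrier is counted from the reactant at its lowest located minimum. For this step the calculation gives a 12.4 kcal/mol barrier at B3LYP-D3(BJ)/def2-SVP in the gas phase, in electronic energy, above the reactant at its lowest located minimum. The product enters with a -17.3 kcal/mol reaction energy at B3LYP-D3(BJ)/def2-SVP in the gas phase, in electronic energy, between the reactant and the product, each at its lowest located minimum.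

The next level is B3LYP-D3(BJ)/6-31G(d), with the functional of the optimisation and another basis set. Its single points yield an 11.6 kcal/mol barrier at B3LYP-D3(BJ)/6-31G(d)//B3LYP-D3(BJ)/def2-SVP in the gas phase, in electronic energy, above the reactant at its lowest located minimum. For the product they yield a -14.5 kcal/mol reaction energy at B3LYP-D3(BJ)/6-31G(d)//B3LYP-D3(BJ)/def2-SVP in the gas phase, in electronic energy, between the reactant and the product, each at its lowest located minimum. Going from B3LYP-D3(BJ)/def2-SVP to B3LYP-D3(BJ)/6-31G(d)//B3LYP-D3(BJ)/def2-SVP, in electronic energy in the gas phase, moves the barrier, counted from the reactant at its lowest located minimum, by 0.8 kcal/mol, which counts as about the same.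

What comes out when functional and basis set both differ from those of the optimisation? One such level is PBE0-D3(BJ)/def2-TZVP. Its single points yield a 17.1 kcal/mol barrier at PBE0-D3(BJ)/def2-TZVP//B3LYP-D3(BJ)/def2-SVP in the gas phase, in electronic energy, above the reactant at its lowest located minimum. For the product they yield a -14.0 kcal/mol reaction energy at PBE0-D3(BJ)/def2-TZVP//B3LYP-D3(BJ)/def2-SVP in the gas phase, in electronic energy, between the reactant and the product, each at its lowest located minimum. Going from B3LYP-D3(BJ)/def2-SVP to PBE0-D3(BJ)/def2-TZVP//B3LYP-D3(BJ)/def2-SVP, in electronic energy in the gas phase, raises the barrier, counted from the reactant at its lowest located minimum, by 4.7 kcal/mol.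

One further level also differs in functional and in basis set. Its single points yield a 21.0 kcal/mol barrier at ωB97X-D/6-311+G(d,p)//B3LYP-D3(BJ)/def2-SVP in the gas phase, in electronic energy, above the reactant at its lowest located minimum. For the product they yield a -12.7 kcal/mol reaction energy at ωB97X-D/6-311+G(d,p)//B3LYP-D3(BJ)/def2-SVP in the gas phase, in electronic energy, between the reactant and the product, each at its lowest located minimum. Going from B3LYP-D3(BJ)/def2-SVP to ωB97X-D/6-311+G(d,p)//B3LYP-D3(BJ)/def2-SVP, in electronic energy in the gas phase, raises the barrier, counted from the reactant at its lowest located minimum, by 8.6 kcal/mol.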